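In `Fc1ccccc1S[C:2]([O:7][CH2:3][CH:6]=[CH2:8])=[S:1]>>Fc1ccccc1S[C:2](=[O:7])[S:1][CH2:8][CH:6]=[CH2:3]`, S1-C8 forms. O7-C3 breaks in the same step. As drawn, from left to right, this step is a concerted [3,3] rearrangement of an O-allylic thiono compound to the S-allylic thiolo compound. In the reactant, C2 carries O7, S1 and a third substituent: a sulfur atom bonded to a benzene ring, with fluorine on the neighbouring ring carbon. The drawn structures also demand a reshuffling of the double bonds. C2-O7 rises to a double bond and S1-C2 drops to a single bond, while C3-C6 rises to a double bond and C6-C8 drops to a single bond. The chain runs from S1 through C2, O7, C3 and C6 to C8, so the new bond between its ends closes a ring. At the transition state the reacting atoms form a ring of six atoms, and its shape is a boat.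

Does an intermediate interrupt this reorganisation? The path runs in one stage. The motion across the saddle point appears in a single imaginary frequency of 368i cm-1, and O7-C3 makes up 75% of the stretching of the two forming and breaking bonds in the imaginary mode. By bond order is meant the Wiberg bond order in the IAO basis, by charge the IAO charge, at B3LYP-D3(BJ)/def2-SVP. How far has each of the two bonds come at the saddle point, and which one has come further? The path starts with O7-C3 at 1.45 Å at the reactant end of the path and ends with S1-C8 at 1.85 Å at the product end of the path. Between these ends, the optimised saddle point has lengths of 2.65 Å for S1-C8 and 1.92 Å for O7-C3 at the transition state. In bond order, S1-C8 has made 27% of its change in bond order, and O7-C3 has made 54% of its change in bond order. Along the path S1-C8 lags behind O7-C3. Where, then, does the saddle point lie between reactant and product? The two forming and breaking bonds have made 41% of their change in bond order on average at the transition state, and this is a central transition state.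

Does the charge on the two heteroatoms at the ends of the ring change on the way there? The calculation places O7 with a charge of -0.30 e at the reactant end of the path and O7 with a charge of -0.39 e at the transition state. For the sulfur end, it has S1 with a charge of -0.17 e at the reactant end of the path and S1 with a charge of -0.15 e at the transition state.

How high is the saddle point, and where does the step end? The level is ωB97X-D/def2-SVP//B3LYP-D3(BJ)/def2-SVP in the gas phase and the energies are given in electronic energy with zero-point energy, unless something else is named; a barrier is counted from the reactant at its lowest located minimum. The climb comes out as a barrier of 29.7 kcal/mol in electronic energy with zero-point energy above the reactant at its lowest located minimum at ωB97X-D/def2-SVP//B3LYP-D3(BJ)/def2-SVP in the gas phase. The step closes with a -14.2 kcal/mol reaction energy in electronic energy with zero-point energy between the reactant and the product, each at its lowest located minimum at ωB97X-D/def2-SVP//B3LYP-D3(BJ)/def2-SVP in the gas phase.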